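`CC[S+:2]([CH2:4][CH3:7])[CH-:9]c1ccccc1F`

How high is the barrier of this sulfur ylide step, and what can I carry over to a further step of the same class?

Let us start with what sits at the reacting atoms. Sulfur S2 carries the formal positive charge and three carbon groups: an ethyl group, another ethyl group joined through C4, and C9. C9 carries the formal negative charge, one hydrogen of its own and a benzene ring, which has a fluorine on the ring position next to the point of attachment. In the ethyl group joined through C4, C4 is the methylene end on sulfur and C7 is the methyl end, and H7 is one of the three hydrogens on C7. The reaction as drawn is `CC[S+:2]([CH2:4][CH3:7])[CH-:9]c1ccccc1F>>[CH2:7]=[CH2:4].CC[S:2][CH2:9]c1ccccc1F`.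

As drawn, from left to right, this step is an alpha',beta elimination of a free sulfonium ylide over five centres, the ylide carbon taking the beta hydrogen, giving an alkene and a sulfide.

The H7-C7 bond breaks, the H7-C9 bond forms, and the C4-S2 bond breaks. C7-C4 rises to a double bond, which makes C4 and C7 the two carbons of ethene. In the sulfide, S2 and C9 carry no formal charge, and C9 is a methylene carbon that now bears the former H7.

In this class one molecule passes through the saddle point; its barriers here are measured from the reactant at its lowest located minimum, at B3LYP-D3(BJ)/def2-SVP, on that level's own geometries and harmonic frequencies, the gas ideal at 1 atm, 298.15 K. To the electronic barrier are added the changes in zero-point energy and thermal enthalpy and the entropy term, which is minus the temperature times the change in entropy. A correction of -1.9 kcal/mol leads from this step's barrier of 12.5 kcal/mol in electronic energy to 10.6 kcal/mol in free energy. In the 62 steps counted for this class the median correction is -1.9 kcal/mol, four in five from -2.4 kcal/mol to -1.3 kcal/mol; this step's correction lies inside that range. The electronic barrier of a further step, lowered by 1.9 kcal/mol, estimates the barrier in free energy; the margin, 0.6 kcal/mol, was enough for at least four in five counted steps. Here: 10.6 kcal/mol with the median correction, 10.6 kcal/mol by the calculation: 0.0 kcal/mol apart, inside the margin. B3LYP-D3(BJ)/def2-SVP puts this step's electronic barrier too low: on the same geometries ωB97M-V/def2-TZVP gives 22.1 kcal/mol.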